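I look at the two reactants before anything else. One is `C[CH:1]=[O:5]`: the carbonyl carbon C1 carries a methyl group and a hydrogen, and it is double-bonded to O5. The other is `C[C:9](=[CH2:6])[CH3:8]`: C9 carries two methyl groups, and C6 is a bare methylene end. One of those methyl carbons is C8, and it holds H8.

Which ways can these two combine? I count three.

Channel 3 gives `[CH2:8]=[C:9](C)[CH2:6][O:5][CH2:1]C`. C6-O5 forms. H8-C1 forms. C8-H8 breaks. C8-C9 rises to a double bond, and C9-C6 drops to a single bond. C1-O5 drops to a single bond as well. The reacting atoms make a ring of six.

Channel 1 gives `C[CH:1]1[O:5][CH2:6][C:9]1(C)C`. C9-C1 forms and C6-O5 forms. The reacting atoms make a ring of four, and the product is a four-membered cyclic ether.

Channel 2 gives `C[CH:1]1[CH2:6][C:9](C)(C)[O:5]1`. Here the partners are swapped: C6-C1 forms and C9-O5 forms. Again a ring of four.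

What would one expect from the structures alone? The forecaster reasoned that both four-membered closures join two double bonds in an orbitally unfavourable manner. It reasoned that the substituents would then decide between the two. The forecaster thought that C6 should be the nucleophilic end, and that the two methyl groups on C9 would stabilise positive charge there. Channel 2 should therefore pair C6 with the electrophilic C1 and let O5 close onto C9. Channel 1 was expected to pair the atoms the opposite way, and it should lie above channel 2. The forecaster judged the six-membered arrangement of channel 3 to be an allowed one, and it expected this barrier to be the smallest of the three.

Now the saddle points. I need a definition before I go on: by bond order is meant the Wiberg bond order in the IAO basis, by charge the IAO charge, at B3LYP-D3(BJ)/def2-SVP on the data set's geometries. On the position of all three: the transition state is central in all three channels.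

I take channel 3. In the calculation, the three forming and breaking bonds have made 54% of their change in bond order on average at the transition state of channel 3. On the hydrogen transfer: at the transition state of channel 3, C8-H8 and H8-C1 are about equally far along. The calculation puts a charge of -0.44 e on O5 at the transition state of channel 3 and a charge of 0.06 e on C1.

Next channel 1. In the calculation, the two forming bonds have made 42% of their change in bond order on average at the transition state of channel 1. The four ring atoms there show a charge of -0.07 e on C9, a charge of -0.03 e on C6 and a charge of -0.58 e on O5.

Then channel 2. In the calculation, the two forming bonds have made 51% of their change in bond order on average at the transition state of channel 2. On its two new bonds: C6-C1 is further along than C9-O5 at the transition state of channel 2. The alkene carbons there carry a charge of -0.34 e on C6 at the transition state of channel 2 and a charge of 0.28 e on C9. The oxygen shows a charge of -0.64 e on O5.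

How evenly do the bonds change in each? The calculation gives, in rising order of the synchronicity at the transition state: channel 2, 0.65; channel 1, 0.88, and channel 3, 0.92, about the same.

Now I need energies. The convention: unless something else is named, an energy here is an electronic energy at B3LYP-D3/TZVP in the gas phase, and a barrier is counted from the separate reactants, each as the data set optimised it on its own. The energies are the RGD1 data set's own, at B3LYP-D3/TZVP; the set assigned each saddle point to its reaction with a trained classifier and reports no path followed from any of them at a DFT level; bond orders and charges are ours, at B3LYP-D3(BJ)/def2-SVP on the data set's geometries.

On the three barriers: the blind forecast that the barriers would rise in the order channel 3, channel 2 and channel 1 holds: in rising order of the barrier in electronic energy at B3LYP-D3/TZVP in the gas phase (above the separate reactants, each as the data set optimised it on its own): channel 3, 43.2 kcal/mol; channel 2, 47.4 kcal/mol; channel 1, 61.0 kcal/mol.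

For the two four-membered closures and the six-membered transfer I also want the product side. The calculation gives, in rising order of the reaction energy in electronic energy at B3LYP-D3/TZVP in the gas phase (between the molecules of the two sides, each as the data set optimised it on its own): channel 2, -4.7 kcal/mol; channel 3, 0.7 kcal/mol, and channel 1, 1.0 kcal/mol, about the same.

What can I say of the outcome? No winner is named among these channels: the data set holds further channels from this reactant that are not told here. For the closest pair of barriers the calculation finds that the barrier in electronic energy at B3LYP-D3/TZVP in the gas phase (above the separate reactants, each as the data set optimised it on its own) of channel 3 lies 4.2 kcal/mol below that of channel 2.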